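Look at the two molecules as drawn before you think about any energy. The first, `N#C[C:4]#[N+:8][O-:9]`, is a chain: a cyano group sits on C4, C4 is triply bonded to N8, N8 carries a formal positive charge, and O9 carries a formal negative charge. The second, `CC(C)/[CH:5]=[CH:2]/[N+](=O)[O-]`, is an alkene: C5 bears an isopropyl group, C2 bears a nitro group, and the two groups stand trans across the double bond.

What has to happen to reach `CC(C)[C@H:5]1[O:9][N:8]=[C:4](C#N)[C@@H:2]1[N+](=O)[O-]`? Two bonds form. C4-C2 is a new bond, and O9-C5 is a new bond as well. In the drawn structures C4-N8 drops to a double bond, and C2-C5 drops to a single bond. The product ring as drawn has five members, with the cyano, nitro and isopropyl groups on three neighbouring ring carbons. At the saddle point the reacting atoms form a ring of five atoms. That saddle point, and the minima on both sides of it, were optimised at B3LYP-D3(BJ)/def2-SVP in the gas phase; every other level you will hear of is a single point on those geometries.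

Now the questions. How high is the barrier? And by how much does the number differ when these same structures are evaluated at another level? A word on conventions comes before any answer: energies are given in electronic energy at B3LYP-D3(BJ)/def2-SVP in the gas phase, unless something else is named, and a barrier is counted from the separated molecules.

Take the shifts before the barriers, starting with the other basis set under the same name. Going from B3LYP-D3(BJ)/def2-SVP to B3LYP-D3(BJ)/6-31G(d)//B3LYP-D3(BJ)/def2-SVP, in electronic energy in the gas phase, lowers the barrier, counted from the separated molecules, by 1.9 kcal/mol. What about the next level? Going from B3LYP-D3(BJ)/def2-SVP to PBE0-D3(BJ)/def2-TZVP//B3LYP-D3(BJ)/def2-SVP, in electronic energy in the gas phase, raises the barrier, counted from the separated molecules, by 2.7 kcal/mol. Then comes the third. Going from B3LYP-D3(BJ)/def2-SVP to M06-2X/def2-TZVP//B3LYP-D3(BJ)/def2-SVP, in electronic energy in the gas phase, raises the barrier, counted from the separated molecules, by 7.2 kcal/mol. Two levels remain. Going from B3LYP-D3(BJ)/def2-SVP to ωB97X-D/6-311+G(d,p)//B3LYP-D3(BJ)/def2-SVP, in electronic energy in the gas phase, raises the barrier, counted from the separated molecules, by 4.7 kcal/mol. And for the remaining one, going from B3LYP-D3(BJ)/def2-SVP to ωB97M-V/def2-TZVP//B3LYP-D3(BJ)/def2-SVP, in electronic energy in the gas phase, raises the barrier, counted from the separated molecules, by 3.5 kcal/mol.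

With the shifts in your notes, you can write down the barriers themselves. At the geometry's own level the calculation finds a barrier in electronic energy above the separated molecules at B3LYP-D3(BJ)/def2-SVP in the gas phase that comes to 10.5 kcal/mol. The other basis set yields a barrier in electronic energy above the separated molecules at B3LYP-D3(BJ)/6-31G(d)//B3LYP-D3(BJ)/def2-SVP in the gas phase that comes to 8.7 kcal/mol. Next in our order stands a barrier in electronic energy above the separated molecules at PBE0-D3(BJ)/def2-TZVP//B3LYP-D3(BJ)/def2-SVP in the gas phase that comes to 13.2 kcal/mol. The third single point comes out as a barrier in electronic energy above the separated molecules at M06-2X/def2-TZVP//B3LYP-D3(BJ)/def2-SVP in the gas phase that comes to 17.7 kcal/mol. Then you have a barrier in electronic energy above the separated molecules at ωB97X-D/6-311+G(d,p)//B3LYP-D3(BJ)/def2-SVP in the gas phase that comes to 15.2 kcal/mol. The list closes with a barrier in electronic energy above the separated molecules at ωB97M-V/def2-TZVP//B3LYP-D3(BJ)/def2-SVP in the gas phase that comes to 14.1 kcal/mol.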